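`[H]/[N:7]=[C:3](/CC)O[CH:4](C)[CH2:8][NH2:1]`

I have two barriers for one saddle point of this step: how far apart do they stand, and in which direction?

The ring of atoms in which the bonds change has six members at the saddle point: C3, N7, H1, N1, C8 and C4. The reaction as drawn is `[H]/[N:7]=[C:3](/CC)O[CH:4](C)[CH2:8][NH2:1]>>CC[C:3]1([NH2:7])O[CH:4]1C.[NH:1]=[CH2:8]`.

In this step a carbon-carbon bond forms, a hydrogen-nitrogen bond forms, a carbon-carbon bond breaks, a hydrogen-nitrogen bond breaks, a carbon-nitrogen single bond becomes a double bond and a carbon-nitrogen double bond becomes a single bond; the steps of its class, steps that start from one molecule, taken from two public data sets and computed anew, all share this pattern of bonds between the same elements. For the class it counts which bonds change and which of them share an atom, nothing else in the molecule; no member has more than 10 non-hydrogen atoms.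

Let us read the reactant from one end of its open chain. C3 carries an ethyl group and a double bond to N7, which bears one hydrogen besides. An oxygen links C3 to C4, a carbon with a methyl group and one hydrogen. C4 is bonded to C8, a methylene carbon, and C8 to N1, an amino nitrogen with two hydrogens, one of them H1.

In the step, C4-C8 breaks and C4-C3 forms. N1-H1 breaks and N7-H1 forms. C3-N7 drops to a single bond, and C8-N1 rises to a double bond.

Two molecules result. The small one consists of a methylene end doubly bonded to a nitrogen with one hydrogen. The other holds a new three-membered ring of C3, C4 and the oxygen, and C3 now bears the ethyl group and an amino group.

Both barriers count from the minimum at the reactant end of the path, at B3LYP-D3(BJ)/def2-SVP in the gas phase, with geometries and harmonic frequencies of that level; in this class one molecule passes through the saddle point. A barrier with zero-point energy is the electronic barrier plus the change in the energy that vibrations retain at absolute zero. This step's barrier is 69.7 kcal/mol in electronic energy and 64.9 kcal/mol with zero-point energy: a correction of -4.8 kcal/mol. -3.5 kcal/mol is the median correction over 39 of the class's steps, and -4.8 kcal/mol to -2.6 kcal/mol holds four in five of them; the step told here lies at the lower end of that range. Taking 3.5 kcal/mol off the electronic barrier of each of these steps gave the one with zero-point energy to within 1.3 kcal/mol in at least four cases in five: the margin to keep. What the median correction gives here, 66.2 kcal/mol, misses the computed 64.9 kcal/mol by 1.3 kcal/mol: inside the margin.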